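`C=CC[N+:3](=[CH2:1])[O-:6].C[C:2]([N+](=O)[O-])=[CH2:9]`

Student: How high is the barrier of this cycloaddition, and what does the number depend on?

Start with the ring of five atoms in which the bonds change: C1, C2, C9, O6 and N3 make up that ring at the transition state, which has the exo shape. The whole step is `C=CC[N+:3](=[CH2:1])[O-:6].C[C:2]([N+](=O)[O-])=[CH2:9]>>C=CC[N:3]1[CH2:1][C@@:2](C)([N+](=O)[O-])[CH2:9][O:6]1`. One partner, `C=CC[N+:3](=[CH2:1])[O-:6]`, carries the allyl group on N3, a methylene end at C1 and a negatively charged oxygen at O6. The other, `C[C:2]([N+](=O)[O-])=[CH2:9]`, has the methyl group and the nitro group on C2 and a methylene end at C9. Two bonds form: C1-C2 is a new bond between the two carbon atoms, and O6-C9 closes between oxygen and the methylene carbon. In the drawn structures C1-N3 drops to a single bond, and C2-C9 drops to a single bond as well. The product `C=CCN1C[C@@](C)([N+](=O)[O-])CO1` holds the nitro group and the methyl group on one ring carbon.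

Now to your question. A barrier always belongs to some level of theory. The convention comes ahead of any number: unless something else is named, an energy here is an electronic energy at B3LYP-D3(BJ)/def2-SVP in the gas phase, and a barrier is counted from the separated molecules. The saddle point and the minima on both sides were optimised at B3LYP-D3(BJ)/def2-SVP, and every other level here is a single point on those structures. What does each level give for the barrier? How far does each number stand from that of the geometry's own level?

At the geometry's own level the computed climb is a 2.5 kcal/mol barrier in electronic energy above the separated molecules at B3LYP-D3(BJ)/def2-SVP in the gas phase. Leaving out the dispersion term, the calculation finds a 10.9 kcal/mol barrier in electronic energy above the separated molecules at B3LYP/def2-SVP//B3LYP-D3(BJ)/def2-SVP in the gas phase. With the other basis set on the list, the result is a 1.9 kcal/mol barrier in electronic energy above the separated molecules at B3LYP-D3(BJ)/6-31G(d)//B3LYP-D3(BJ)/def2-SVP in the gas phase. The remaining level yields a 5.3 kcal/mol barrier in electronic energy above the separated molecules at PBE0-D3(BJ)/def2-TZVP//B3LYP-D3(BJ)/def2-SVP in the gas phase.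

The reaction energies come next, in the same order. The geometry's own level has a -31.7 kcal/mol reaction energy in electronic energy between the separate, relaxed molecules of the two sides at B3LYP-D3(BJ)/def2-SVP in the gas phase. Then comes a -23.3 kcal/mol reaction energy in electronic energy between the separate, relaxed molecules of the two sides at B3LYP/def2-SVP//B3LYP-D3(BJ)/def2-SVP in the gas phase. After that stands a -33.0 kcal/mol reaction energy in electronic energy between the separate, relaxed molecules of the two sides at B3LYP-D3(BJ)/6-31G(d)//B3LYP-D3(BJ)/def2-SVP in the gas phase. The list closes with a -33.2 kcal/mol reaction energy in electronic energy between the separate, relaxed molecules of the two sides at PBE0-D3(BJ)/def2-TZVP//B3LYP-D3(BJ)/def2-SVP in the gas phase.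

Now the shifts. As for the dispersion term, at B3LYP-D3(BJ)/def2-SVP, in electronic energy, the D3(BJ) dispersion term lowers the barrier, counted from the separated molecules, by 8.5 kcal/mol. Set against B3LYP-D3(BJ)/def2-SVP, B3LYP-D3(BJ)/6-31G(d)//B3LYP-D3(BJ)/def2-SVP moves the barrier, counted from the separated molecules, by 0.6 kcal/mol, which counts as about the same, both in electronic energy in the gas phase. Set against B3LYP-D3(BJ)/def2-SVP, PBE0-D3(BJ)/def2-TZVP//B3LYP-D3(BJ)/def2-SVP raises the barrier, counted from the separated molecules, by 2.9 kcal/mol, both in electronic energy in the gas phase.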